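The ring of atoms in which the bonds change is the thing to pin down, and the drawing of the reaction holds it: `C=C[C:6]#[N+:4][O-:1].CCO[C:3]#[CH:7]>>C=C[c:6]1[n:4][o:1][cH:7][c:3]1OCC`. At the saddle point the reacting atoms O1, N4, C6, C3 and C7 form a ring of five.

The step drawn here, read from left to right, is a 1,3-dipolar cycloaddition of a nitrile oxide to an alkyne.

What does each partner bring? The nitrile oxide carries the vinyl group on C6, which is triply bonded to N4; N4 bears the positive charge and O1 the negative one. The ethoxy group stands on C3 of the alkyne, and C7 is the terminal carbon, bearing hydrogen. Two bonds form, C6-C3 and O1-C7.

A sceptic asks next where the geometry comes from. The saddle point and the minima on both sides were optimised at B3LYP-D3(BJ)/def2-SVP, and each other level here is a single point on those geometries. Two questions stay open. How far apart do the barriers stand at these levels? On which side of the geometry's own level does each one lie?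

A convention has to be fixed before any number: unless something else is named, barriers are counted from the separated molecules and given in electronic energy, in the gas phase, at B3LYP-D3(BJ)/def2-SVP.

At the next level only the basis set differs, and that comes first. Set against B3LYP-D3(BJ)/def2-SVP, B3LYP-D3(BJ)/6-31G(d)//B3LYP-D3(BJ)/def2-SVP lowers the barrier, counted from the separated molecules, by 1.6 kcal/mol; both barriers are in electronic energy in the gas phase. The remaining single point differs in its functional and in its basis set. Set against B3LYP-D3(BJ)/def2-SVP, M06-2X/def2-TZVP//B3LYP-D3(BJ)/def2-SVP raises the barrier, counted from the separated molecules, by 8.0 kcal/mol; both barriers are in electronic energy in the gas phase.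

Now the barriers themselves, with the geometry's own level at the head. On the geometries optimised at B3LYP-D3(BJ)/def2-SVP, the saddle point's and those of the minima on both sides, the barrier in electronic energy above the separated molecules in the gas phase comes to 11.4 kcal/mol at B3LYP-D3(BJ)/def2-SVP, 9.8 kcal/mol at B3LYP-D3(BJ)/6-31G(d) and 19.4 kcal/mol at M06-2X/def2-TZVP.

What remains to be known concerns the two ends of the step: how far apart do the separated reactants and the product lie? The calculation arrives at a -84.3 kcal/mol reaction energy in electronic energy between the separate, relaxed molecules of the two sides at B3LYP-D3(BJ)/def2-SVP in the gas phase. The next single point brings a -88.3 kcal/mol reaction energy in electronic energy between the separate, relaxed molecules of the two sides at B3LYP-D3(BJ)/6-31G(d)//B3LYP-D3(BJ)/def2-SVP in the gas phase. The remaining one brings a -82.4 kcal/mol reaction energy in electronic energy between the separate, relaxed molecules of the two sides at M06-2X/def2-TZVP//B3LYP-D3(BJ)/def2-SVP in the gas phase.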